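A benzene ring with a methoxy group on one flank and a hydrogen on the other stands at the axis of both `c1cccc2[n:6][c:7]([n:4](/N=C/c3c(-c4ccncc4)nn(c3)-c3ccc(C)cc3)c(c21)=O)-[c:1]1[c:3](ccc[cH:5]1)[O:2]C`, molecule A, and `c1(cc2[o:8][c:14]([c:10]([CH:12]=O)c2cc1)-[c:16]1[cH:9]cc(c[c:15]1[O:11]C)O)OC`, molecule B. The neural network potential OrbMol v2 provided both geometries and energies. Each axis is a single bond between ring carbons, C1-C7 in molecule A and C14-C16 in molecule B. Across that bond the partners part ways, though each is a fused system with a benzene ring on the side away from the axis. In molecule A the partner is a quinazolinone, bonded through C7, the carbon between N6 and N4, with a carbonyl carbon also bonded to N4. In molecule B it is a benzofuran, bonded through C14, the carbon between O8 and C10. The step, each time, is the passage of two linked aromatic rings through a common plane. Around C1-C7 of molecule A, C5 bears a hydrogen, C3 bears a methoxy group, N6 is bare and N4 bears a nitrogen substituent. Next to the axis of molecule B, C15 bears a methoxy group, C9 bears a hydrogen, C10 bears an acyl carbon and O8 is bare. The molecules differ in more than the groups beside the axis. Away from the axis, molecule A carries on N4 an imine leading to a pyrazole, which in turn bears a pyridine ring and a methylphenyl ring; molecule B carries a hydroxy group on its benzene ring and a further methoxy group on the benzofuran.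

Turning the axis brings each flanking group past one on the partner, and the computed saddle point shows the pairing. In molecule A the methoxy oxygen is O2, bonded to C3. In the flat form of molecule A C3 lines up with N6, and C5 with N4. The twist about C1-C7 of molecule A moves from about 60° through 5° at the saddle point to about 70°. Where C3 of molecule A passes N6, the nearest approach is O2···N6 at 2.52 Å. The potential stands in for ωB97M-V with def2-TZVPD. In molecule B the hydrogen on the acyl carbon is H12, the ring hydrogen on C9 is H9, and the methoxy oxygen on C15 is O11. In the flat form of molecule B C10 lines up with C9, and O8 with C15. The angle between the two ring planes of molecule B reads 0° at the transition state, against about 55° in the form it leaves and about 55° in the form it reaches. Where C10 of molecule B passes C9, H12···H9 closes to 1.74 Å at the saddle point. Where O8 of molecule B passes C15, the nearest approach is O8···O11 at 2.50 Å. One way over the top was found in each molecule, and more may exist. The angle C10-C14-C16 of molecule B moves from 131° through 135° at the transition state to 131°. At the saddle point C14-C16 of molecule B comes to 1.47 Å; it is 1.46 Å in the form it leaves and 1.46 Å in the form it reaches. Counting starts at the first minimum, with gas-phase electronic energy. The profiles give a climb of 16.3 kcal/mol to the saddle point for molecule A and a 7.1 kcal/mol barrier for molecule B. A single starting conformer stands behind each barrier. The end of molecule A lies 2.0 kcal/mol above the start. End minus start of molecule B comes to 0.1 kcal/mol, and the two count as level. Set side by side, the pair of profiles yields one comparison. From molecule B to molecule A the barrier goes up by 9.2 kcal/mol.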